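Notes to self on one step, for later. The forecaster saw the structures, the bonds that change, the level and the medium, and it saw no number of the calculation: no energy, no length, no bond order. So start where it started, with the drawing.

The step as drawn: `ClC(Cl)(Cl)[C:4]([O:5][C@@H:8](c1cccnc1)[CH:1]=[CH2:3])=[NH:6]>>ClC(Cl)(Cl)[C:4](=[O:5])[NH:6][CH2:3]/[CH:1]=[CH:8]\c1cccnc1`. As drawn, from left to right, this step is a [3,3]-sigmatropic rearrangement of an allylic imidate to an amide (the Overman type).

Reading the left side: C8 carries the pyridine ring, a hydrogen, O5 and C1. C1 is double-bonded to C3, a methylene end. O5 leads on to C4, which carries the trichloromethyl group and is double-bonded to N6, and N6 bears one hydrogen. So the chain runs N6, C4, O5, C8, C1, C3, and its two ends are the atoms that meet. Reading the right side: N6-C3 forms and O5-C8 breaks. C4-O5 rises to a double bond and N6-C4 drops to a single bond. C8-C1 rises to a double bond and C1-C3 drops to a single bond.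

From these structures the forecaster reasoned that the trichloromethyl group would weaken O5-C8. It expected the pyridine ring on C8 to stabilize positive charge as that bond stretched. The forecaster concluded that the transition state should be somewhat dissociative. It expected the breaking bond to be advanced and the forming bond to be still long at that point. The forecaster judged that the aryl group at the breaking end would lower the barrier. Of the two changing bonds, N6-C3 was expected to stay the longer at the transition state. The forecaster reasoned that breaking should outrun making, while the pi system should stay largely reactant-like. It concluded that the transition state would be central.

Now the calculation. The reacting atoms form a ring of six atoms at the transition state, and its shape is a chair: they lie roughly as in the chair form of cyclohexane, not as in its boat form.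

The height of the climb comes next. The level is ωB97M-V/def2-TZVP//B3LYP-D3(BJ)/def2-SVP in the gas phase, the energies are given in electronic energy and a barrier is counted from the reactant at its lowest located minimum, unless something else is named. The calculation arrives at a 34.9 kcal/mol barrier above the reactant at its lowest located minimum, in electronic energy at ωB97M-V/def2-TZVP//B3LYP-D3(BJ)/def2-SVP in the gas phase. The blind forecast of 27.0 kcal/mol for the barrier in electronic energy above the reactant at its lowest located minimum at ωB97M-V/def2-TZVP//B3LYP-D3(BJ)/def2-SVP in the gas phase proved 7.9 kcal/mol too low. The step as a whole has a reaction energy that comes to -18.2 kcal/mol between the reactant and the product, each at its lowest located minimum, in electronic energy at ωB97M-V/def2-TZVP//B3LYP-D3(BJ)/def2-SVP in the gas phase.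

Then the geometry of the two bonds that the drawing exchanges. The forming bond comes to rest as N6-C3 measuring 1.45 Å at the product end of the path. The optimised structure of the saddle point has N6-C3 measuring 2.33 Å at the transition state. The forecast of 2.25 Å for N6-C3 proved 0.08 Å too short, which counts as a hit.

The breaking bond starts as O5-C8 measuring 1.45 Å at the reactant end of the path. On the saddle, the computed structure has O5-C8 measuring 2.02 Å at the transition state. The forecast of 2.00 Å for O5-C8 proved 0.02 Å too short, which counts as a hit.

Last question: the look of the transition state. One convention for the rest: charges are IAO charges and bond orders are Wiberg bond orders in the IAO basis, at B3LYP-D3(BJ)/def2-SVP. The forming and the breaking bond show N6-C3 with a bond order of 0.22 at the transition state and O5-C8 with a bond order of 0.34. The pair drawn double on the left comes out as N6-C4 with a bond order of 1.60 and C1-C3 with a bond order of 1.60. The pair drawn double on the right appears as C4-O5 with a bond order of 1.38 and C8-C1 with a bond order of 1.32. N6-C3 has made 22% of its change in bond order, and O5-C8 has made 61% of its change in bond order. The two forming and breaking bonds have made 42% of their change in bond order on average. Along the path the bonds change in one stage. At the transition state, O5-C8 is further along than N6-C3, and along the path O5-C8 changes before N6-C3. The blind forecast that the transition state would be central holds: this is a central transition state.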